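`C[C:4]([CH3:6])=[CH:10][C-:7](C)[N+:2]#[C:5]C#N`

One bond has to be broken and one made: H6-C6 breaks and H6-C5 forms. H6 has to travel from C6 to C5, and the atoms that link those two ends are C4, C10, C7 and N2. Drawn in full, the step is `C[C:4]([CH3:6])=[CH:10][C-:7](C)[N+:2]#[C:5]C#N>>C[C:4](=[CH2:6])/[CH:10]=[C:7](C)\[N:2]=[CH:5]\C#N`. As drawn, from left to right, this step is a [1,6] shift of hydrogen from a methyl group, cis to the dipole on the far carbon of the vinyl group, to the nitrile carbon of a C-vinyl nitrile ylide, giving a 2-azatriene.

In the reactant, H6 stands on C6, one of the two methyl carbons on C4. C4 is doubly bonded to C10, and C10 is joined to C7, which carries a methyl group and the formal negative charge. N2 carries the formal positive charge and is triply bonded to C5, and C5 bears the cyano group. In the product `[CH2:6]=[C:4](C)/[CH:10]=[C:7](C)\[N:2]=[CH:5]\C#N`, C6 is a methylene end, N2 is doubly bonded to C5, and C5 carries the former H6 beside the cyano group. C6-C4 rises to a double bond, C10-C7 rises to a double bond, and C4-C10 drops to a single bond. C7-N2 is drawn as a single bond on both sides.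

For the bonds, the bond orders are of Wiberg's kind, in the IAO basis. For the energies, unless something else is named, an energy here is an electronic energy at B3LYP-D3(BJ)/def2-SVP in the gas phase and a barrier is counted from the minimum at the reactant end of the path. Take H6 and its two partners, C5 and C6: once 2% of the stretch of the path in which the bonds change lies behind, the electronic energy at B3LYP-D3(BJ)/def2-SVP in the gas phase has come to 4.9 kcal/mol above the minimum at the reactant end of the path; H6-C5 measures 2.06 Å (bond order 0.05), H6-C6 measures 1.11 Å (0.89).

How high does H6 have to be carried on its way from C6 to C5? The calculation finds a barrier of 12.9 kcal/mol at B3LYP-D3(BJ)/def2-SVP in the gas phase, in electronic energy, above the minimum at the reactant end of the path. Beside it stands a barrier of 16.5 kcal/mol at ωB97M-V/def2-TZVP//B3LYP-D3(BJ)/def2-SVP in the gas phase, in electronic energy, above the minimum at the reactant end of the path.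

Where does the transition state lie along the stretch in which H6-C6 and H6-C5 change? 57% of the stretch of the path in which the bonds change lies before the transition state.

What are the lengths and bond orders of H6-C5 and H6-C6 at that place? Once 57% of the stretch of the path in which the bonds change lies behind, the electronic energy at B3LYP-D3(BJ)/def2-SVP in the gas phase has come to 12.9 kcal/mol above the minimum at the reactant end of the path; H6-C5 measures 1.39 Å (bond order 0.41), H6-C6 measures 1.32 Å (0.50).

At the saddle point, how far have these two bonds come in their change of bond order? At the transition state the two forming and breaking bonds stand, on average, at 46% of their change in bond order; under 40% counts as early and over 60% as late, so it is central; the per cent of the stretch measures something else, the place on the way. Along the path the bonds change in one stage.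

Past the saddle point, look again at H6 with C5 and C6: once 97% of the stretch of the path in which the bonds change lies behind, the electronic energy at B3LYP-D3(BJ)/def2-SVP in the gas phase has come to 0.3 kcal/mol below the minimum at the reactant end of the path; H6-C5 measures 1.10 Å (bond order 0.85), H6-C6 measures 1.97 Å (0.05). The point at 97% of that stretch is not the path's end: its energy stands 12.5 kcal/mol above the minimum at the product end of the path. The step comes out with a reaction energy of -12.8 kcal/mol at B3LYP-D3(BJ)/def2-SVP in the gas phase, in electronic energy, between the minima at the two ends of the path.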